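The bonds to be made and broken can be read off the labels in `C[CH2:6][OH:1].C/[CH:4]=[N:9]/c1ccc(F)cc1>>C[CH:6]=[O:1].C[CH2:4][NH:9]c1ccc(F)cc1`: H6-C4 and H1-N9 form, H6-C6 and O1-H1 break. As drawn, from left to right, this step is an uncatalysed transfer of two hydrogens from an alcohol to an imine. On the left stand two molecules. One is ethanol, `C[CH2:6][OH:1]`. Its C6 bears a methyl group, H6, one further hydrogen and O1, and O1 bears H1. The other is the imine `C/[CH:4]=[N:9]/c1ccc(F)cc1`. Its C4 bears a methyl group and one hydrogen and is double-bonded to N9, and N9 bears a benzene ring with a fluorine para to the nitrogen. The atoms that give up hydrogen, C6 and O1, are bonded to each other, and the atoms that take it up, C4 and N9, are bonded to each other. On the right stand acetaldehyde, `C[CH:6]=[O:1]`, and the amine `C[CH2:4][NH:9]c1ccc(F)cc1`. C6-O1 rises to a double bond, and C6 is now an aldehyde carbon with a methyl group and one hydrogen. C4-N9 drops to a single bond. C4 is now the methylene carbon of an ethyl group and carries the former H6, and N9 carries that ethyl group, the fluorinated ring and the former H1. Each reaction energy is taken between the separate, relaxed molecules of the two sides; both levels are run on one set of geometries, from B3LYP-D3(BJ)/def2-SVP; electronic energies in the gas phase are used throughout. This step's reaction energy reads -8.6 kcal/mol at B3LYP-D3(BJ)/def2-SVP and -6.5 kcal/mol at ωB97M-V/def2-TZVP; the shift is +2.1 kcal/mol. Within the class, over 168 counted steps, shifts run from +0.2 kcal/mol to +2.8 kcal/mol in eight cases of ten, with a median of +1.7 kcal/mol; this step is among those counted and lies inside that span. Given a further step of the class, its reaction energy at B3LYP-D3(BJ)/def2-SVP plus 1.7 kcal/mol stands for the one at ωB97M-V/def2-TZVP, with a margin of 1.5 kcal/mol, as far as that span reaches from the median; it is the shift's spread that the margin measures: how near either level comes to the true value is another matter. This step by the rule: -8.6 kcal/mol plus 1.7 kcal/mol comes to -6.9 kcal/mol, where ωB97M-V/def2-TZVP gives -6.5 kcal/mol, a gap of 0.4 kcal/mol, inside the margin.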